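The forecaster could see the structures and the bonds that change; it could see no number from the calculation, no energy and no length. The reaction on the page runs `CCCC(C)(C)[C:8]#[CH:4].Cl[B:6](Cl)[Cl:7]>>CCCC(C)(C)/[C:8](=[CH:4]/[Cl:7])[B:6](Cl)Cl`.

The step drawn here, read from left to right, is a haloboration of an alkyne, boron and the halogen adding to one side over four centres. Partner A is `[CH:4]#[C:8]C(C)(C)CCC`, which bears C4 and C8, and partner B is `Cl[B:6](Cl)[Cl:7]`, which bears B6 and Cl7. On the alkyne, C4 carries the hydrogen at the end of the triple bond. C8 carries the quaternary carbon, which bears two methyl groups and a propyl chain. Partner B has three chlorines on boron. In the product, C8 holds the boron and C4 holds the chlorine Cl7. The drawing asks for three changes: C8-B6 forms, C4-Cl7 forms and B6-Cl7 breaks.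

The forecaster reasoned that a four-centre step would have to pay for breaking a pi bond and a strong boron-chlorine bond at once. It reasoned that the Lewis acidity of boron and the terminal alkyne would keep that cost in check. Between these two pulls the forecaster inferred a definite height above the separated molecules. At the transition state, C8-B6 should be stretched only moderately. The forecaster expected C4-Cl7 to stay long, well beyond its final length. The forecaster concluded that the trade of bonds gained for bonds lost would put the transition state central on the path.

Now the calculation, beginning with the orbitals of the two partners. It places the HOMO of partner A at -7.2 eV at B3LYP-D3(BJ)/def2-SVP and the LUMO of partner B at -1.5 eV at B3LYP-D3(BJ)/def2-SVP. The gap from the HOMO of partner B to the LUMO of partner A at B3LYP-D3(BJ)/def2-SVP, 9.9 eV, is larger than the gap from the HOMO of partner A to the LUMO of partner B at B3LYP-D3(BJ)/def2-SVP, 5.7 eV.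

For the energies, the level is ωB97M-V/def2-TZVP//B3LYP-D3(BJ)/def2-SVP in the gas phase and the energies are given in electronic energy, unless something else is named; a barrier is counted from the separated molecules. How high is the climb? In the calculation, the barrier in electronic energy above the separated molecules in the gas phase, always with the saddle point and the minima on both sides as optimised at B3LYP-D3(BJ)/def2-SVP, comes to 12.9 kcal/mol at B3LYP-D3(BJ)/def2-SVP, 20.2 kcal/mol at M06-2X/def2-TZVP, 9.9 kcal/mol at PBE0-D3(BJ)/def2-SVP, 15.1 kcal/mol at ωB97X-D/def2-SVP and 17.8 kcal/mol at ωB97M-V/def2-TZVP. On the height of the barrier, the blind forecast of 17.0 kcal/mol for the barrier in electronic energy above the separated molecules at ωB97M-V/def2-TZVP//B3LYP-D3(BJ)/def2-SVP in the gas phase was 0.8 kcal/mol too low, which counts as a hit. The reaction as a whole comes with a reaction energy in electronic energy between the separate, relaxed molecules of the two sides at ωB97M-V/def2-TZVP//B3LYP-D3(BJ)/def2-SVP in the gas phase that comes to -15.3 kcal/mol. The surroundings enter as well. Going from the gas phase to a conductor-like polarizable continuum model of toluene at B3LYP-D3(BJ)/def2-SVP, in electronic energy, lowers the barrier, counted from the separated molecules, by 1.8 kcal/mol. Going from the gas phase to a conductor-like polarizable continuum model of acetonitrile at B3LYP-D3(BJ)/def2-SVP, in electronic energy, lowers the barrier, counted from the separated molecules, by 3.5 kcal/mol.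

Next, the geometry of the saddle point, which has a single imaginary frequency of 208i cm-1. The optimised structure shows C8-B6 measuring 1.70 Å at the transition state. The forecast of 1.95 Å for C8-B6 was 0.25 Å too long. The same bond ends the path with C8-B6 measuring 1.56 Å at the product end of the path.

The new carbon-chlorine bond comes in with C4-Cl7 measuring 2.43 Å at the transition state. The forecast of 2.45 Å for C4-Cl7 was 0.02 Å too long, which counts as a hit. The path closes with C4-Cl7 measuring 1.75 Å at the product end of the path.

The bond that breaks begins with B6-Cl7 measuring 1.75 Å at the reactant end of the path and reaches B6-Cl7 measuring 1.93 Å at the transition state.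

How far has each bond come at the saddle point? Bond orders are Wiberg bond orders in the IAO basis and charges are IAO charges, at B3LYP-D3(BJ)/def2-SVP. The three values there are C8-B6 with a bond order of 0.66 at the transition state, C4-Cl7 with a bond order of 0.25 and B6-Cl7 with a bond order of 0.81. C8-B6 has covered 68% of the way to its product bond order, C4-Cl7 has covered 24% of the way to its product bond order, and B6-Cl7 has covered 34% of the way to its product bond order. The path runs in one stage. Along the path C4-Cl7 lags behind C8-B6, and along the path B6-Cl7 lags behind C8-B6. Along the path C4-Cl7 and B6-Cl7 change together. The saddle point carries a synchronicity of 0.69 at the transition state. The three forming and breaking bonds have made 42% of their change in bond order on average at the transition state. The blind forecast that the transition state would be central holds: the transition state is central.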